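`F[C:7]([CH:2]=[CH2:6])=[CH2:8].FC(F)[CH:9]=[O:4]`

Both reactions start from the same diene, `F[C:7]([CH:2]=[CH2:6])=[CH2:8]`, and in both the partner is an aldehyde whose carbonyl group takes part through C9 and O4. With the difluoromethyl partner, `FC(F)[CH:9]=[O:4]`, the reaction as drawn is `F[C:7]([CH:2]=[CH2:6])=[CH2:8].FC(F)[CH:9]=[O:4]>>FC(F)[C@@H:9]1[CH2:8][C:7](F)=[CH:2][CH2:6][O:4]1`; the 3-cyanophenyl member uses `N#Cc1cccc([CH:9]=[O:4])c1` and runs through the same labelled atoms. In each, C8-C9 forms and C6-O4 forms, and a ring of six atoms closes that holds C9, C8, C7, C2, C6 and O4. C9-O4, C7-C8 and C2-C6 each drop to a single bond, and C7-C2 rises to a double bond. The one thing changed is the group on C9: difluoromethyl in one member, 3-cyanophenyl in the other. That group stands directly on an atom that gains a bond, and O4, the other end of the carbonyl group, gains a bond as well. What does this one change do to the barrier, and what does it do at the transition state?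

On the energies that follow, unless something else is named, an energy here is an electronic energy at ωB97M-V/def2-TZVP on geometries from B3LYP-D3(BJ)/def2-SVP in the gas phase and a barrier is counted from the separated molecules. The members are compared by their exo transition states, and the endo ones are left out. In the calculation, from the 3-cyanophenyl member to the difluoromethyl member the barrier in electronic energy above the separated molecules at ωB97M-V/def2-TZVP//B3LYP-D3(BJ)/def2-SVP in the gas phase goes down by 6.7 kcal/mol, from 25.1 kcal/mol to 18.4 kcal/mol.

Turning to the transition states, by bond order is meant the Wiberg bond order in the IAO basis, by charge the IAO charge, at B3LYP-D3(BJ)/def2-SVP. The bond at the substituted carbon is C8-C9. How far has it come, and what charges stand on the reacting atoms? The two members are about the same in the share of its change in bond order that C8-C9 has made, the charge on C8, the charge on C6 and the charge on O4, all at the transition state. C9 itself, the carbon that carries the group, is the atom left to inspect. The calculation has C9 with a charge of 0.13 e at the transition state of the difluoromethyl member, and beside it C9 with a charge of 0.15 e at the transition state of the 3-cyanophenyl member.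

Then comes the bond on the oxygen of the same carbonyl group, C6-O4. How far has that one come? The share of its change in bond order that C6-O4 has made at the transition state of the difluoromethyl member, 31%, is smaller than that at the transition state of the 3-cyanophenyl member, 40%. Which of the two new bonds has come further in the difluoromethyl member? C8-C9 is further along than C6-O4 at the transition state of the difluoromethyl member.

Where does each reaction end? The reaction energy in electronic energy between the separate, relaxed molecules of the two sides at ωB97M-V/def2-TZVP//B3LYP-D3(BJ)/def2-SVP in the gas phase for the difluoromethyl member, -33.5 kcal/mol, is lower than that for the 3-cyanophenyl member, -25.1 kcal/mol. The barriers can also be set side by side at the geometry's own level: the barrier in electronic energy above the separated molecules at B3LYP-D3(BJ)/def2-SVP in the gas phase for the difluoromethyl member, 12.0 kcal/mol, is lower than that for the 3-cyanophenyl member, 20.1 kcal/mol.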